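I start from the bonds in `C[N:9]=[N+:2]=[N-:8].CC(C)/[CH:1]=[CH:7]\C>>CC(C)[C@@H:1]1[N:9](C)[N:2]=[N:8][C@@H:7]1C`: N9-C1 has to form, and N8-C7 has to form. No sigma bond breaks. N9-N2 drops to a single bond. C1-C7 drops to a single bond. I read the atoms off next. C1 carries the isopropyl group. C7 carries a methyl group. N9 carries the other methyl group and ends up bonded to C1 and N2. N8 ends up bonded to C7 and N2. So the product holds a five-membered ring of C1, N9, N2, N8 and C7.

The step drawn here, read from left to right, is a 1,3-dipolar cycloaddition of an azide to an alkene.

Now I fix the structures. The saddle point and the minima on both sides were optimised at B3LYP-D3(BJ)/def2-SVP. The reacting atoms form a ring of five atoms at the saddle point. Every other level I use is a single point on those geometries. That leaves me three questions. How high is the barrier? How far does that number differ from level to level? What does the whole step release at each level? I settle the convention now: unless the sentence names something else, read every energy as electronic energy at B3LYP-D3(BJ)/def2-SVP in the gas phase and every barrier as measured from the separated molecules.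

I take the shifts first, one level at a time. I keep the functional of the geometry and change the basis set alone.

From B3LYP-D3(BJ)/def2-SVP to B3LYP-D3(BJ)/def2-TZVP//B3LYP-D3(BJ)/def2-SVP the barrier, counted from the separated molecules, rises by 4.2 kcal/mol; both barriers are in electronic energy in the gas phase.

Now I change the functional and keep the basis set.

From B3LYP-D3(BJ)/def2-SVP to PBE0-D3(BJ)/def2-SVP//B3LYP-D3(BJ)/def2-SVP the barrier, counted from the separated molecules, moves by 0.1 kcal/mol: the two values count as about the same; both barriers are in electronic energy in the gas phase.

Next I change both at once.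

From B3LYP-D3(BJ)/def2-SVP to M06-2X/6-31G(d)//B3LYP-D3(BJ)/def2-SVP the barrier, counted from the separated molecules, rises by 2.7 kcal/mol; both barriers are in electronic energy in the gas phase.

That leaves one functional on two basis sets. I go through them in turn.

From B3LYP-D3(BJ)/def2-SVP to ωB97X-D/6-311+G(d,p)//B3LYP-D3(BJ)/def2-SVP the barrier, counted from the separated molecules, rises by 5.1 kcal/mol; both barriers are in electronic energy in the gas phase. From B3LYP-D3(BJ)/def2-SVP to ωB97X-D/def2-TZVP//B3LYP-D3(BJ)/def2-SVP the barrier, counted from the separated molecules, rises by 8.2 kcal/mol; both barriers are in electronic energy in the gas phase.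

Now the barriers themselves, in that same order. My anchor in the calculation is a barrier of 15.0 kcal/mol at B3LYP-D3(BJ)/def2-SVP in the gas phase, in electronic energy, above the separated molecules. Next I write down a barrier of 19.2 kcal/mol at B3LYP-D3(BJ)/def2-TZVP//B3LYP-D3(BJ)/def2-SVP in the gas phase, in electronic energy, above the separated molecules. Then I note a barrier of 15.1 kcal/mol at PBE0-D3(BJ)/def2-SVP//B3LYP-D3(BJ)/def2-SVP in the gas phase, in electronic energy, above the separated molecules. After that comes a barrier of 17.7 kcal/mol at M06-2X/6-31G(d)//B3LYP-D3(BJ)/def2-SVP in the gas phase, in electronic energy, above the separated molecules. The final pair is a barrier of 20.1 kcal/mol at ωB97X-D/6-311+G(d,p)//B3LYP-D3(BJ)/def2-SVP in the gas phase, in electronic energy, above the separated molecules and a barrier of 23.2 kcal/mol at ωB97X-D/def2-TZVP//B3LYP-D3(BJ)/def2-SVP in the gas phase, in electronic energy, above the separated molecules.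

I leave the saddle point and turn to the two ends of the step, keeping the order. My anchor here is a -27.8 kcal/mol reaction energy at B3LYP-D3(BJ)/def2-SVP in the gas phase, in electronic energy, between the separate, relaxed molecules of the two sides. Then I write down a -20.4 kcal/mol reaction energy at B3LYP-D3(BJ)/def2-TZVP//B3LYP-D3(BJ)/def2-SVP in the gas phase, in electronic energy, between the separate, relaxed molecules of the two sides. The next two are a -35.3 kcal/mol reaction energy at PBE0-D3(BJ)/def2-SVP//B3LYP-D3(BJ)/def2-SVP in the gas phase, in electronic energy, between the separate, relaxed molecules of the two sides and a -35.8 kcal/mol reaction energy at M06-2X/6-31G(d)//B3LYP-D3(BJ)/def2-SVP in the gas phase, in electronic energy, between the separate, relaxed molecules of the two sides. The calculation closes with a -32.1 kcal/mol reaction energy at ωB97X-D/6-311+G(d,p)//B3LYP-D3(BJ)/def2-SVP in the gas phase, in electronic energy, between the separate, relaxed molecules of the two sides and a -28.3 kcal/mol reaction energy at ωB97X-D/def2-TZVP//B3LYP-D3(BJ)/def2-SVP in the gas phase, in electronic energy, between the separate, relaxed molecules of the two sides.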